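Student: What actually happens in this step, `CC1(c2ccccc2)C[C:8](=[O+:9][O-:6])C1>>CC1(c2ccccc2)C[C:8]2(C1)[O:9][O:6]2`?

Tutor: Begin with the bonds. C8-O6 forms. C8-O9 drops to a single bond. The oxygen-oxygen link is drawn on both sides, and no bond is drawn as breaking. As drawn, from left to right, this step is a closure of a carbonyl oxide to a dioxirane.

Now look at what surrounds those atoms. The molecule is built on a four-membered carbon ring. One ring carbon bears a methyl group and a phenyl group. The ring carbon opposite to it is C8, and C8 also holds the chain of two oxygens. In the reactant as drawn, O9 carries a formal plus charge and O6 a formal minus charge, while C8 carries none. The product has a three-membered ring of one carbon and two oxygens, and that carbon is shared with the four-membered ring. Both formal charges are gone from the product.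

That leaves several open questions, and we can take them one at a time. A note on terms comes in useful here: charges are IAO charges and bond orders are Wiberg bond orders in the IAO basis, at B3LYP-D3(BJ)/def2-SVP.

How close has O6 come to C8 at the saddle point? The optimised structure has C8-O6 measuring 1.97 Å at the transition state, set beside C8-O6 measuring 1.38 Å at the product end of the path.

How far have the two bonds moved in order? The saddle point carries a bond order of 0.37 for C8-O6 at the transition state and a bond order of 1.37 for C8-O9. C8-O6 has made 12% of its change in bond order.

Where does this point lie between the two ends, and is there anything on the way? The transition state is early, and the path has a single stage.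

Which way does charge shift as the ring closes? The reactant has C8 with a charge of 0.31 e at the reactant end of the path and O6 with a charge of -0.46 e. The saddle point has C8 with a charge of 0.43 e at the transition state and O6 with a charge of -0.43 e.

Now we can turn to energies, and the convention needs stating: what follows is electronic energy at ωB97M-V/def2-TZVP on geometries from B3LYP-D3(BJ)/def2-SVP in the gas phase, with each barrier counted from the minimum at the reactant end of the path, wherever nothing else is named.

How high is the climb to that saddle point? The calculation gives a barrier that comes to 16.8 kcal/mol above the minimum at the reactant end of the path, in electronic energy at ωB97M-V/def2-TZVP//B3LYP-D3(BJ)/def2-SVP in the gas phase.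

And where does the step end, once the three-membered ring stands? The step closes with a reaction energy that comes to -25.7 kcal/mol between the minima at the two ends of the path, in electronic energy at ωB97M-V/def2-TZVP//B3LYP-D3(BJ)/def2-SVP in the gas phase.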